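The ketone `COC[C:1](=[O:7])[C@H:3](C)[Si:4](C)(C)C` carries a methoxymethyl group on its carbonyl carbon C1, and the neighbouring carbon C3 bears a methyl group, one hydrogen and a trimethylsilyl group bound through Si4. The step as drawn is `COC[C:1](=[O:7])[C@H:3](C)[Si:4](C)(C)C>>COC/[C:1]([O:7][Si:4](C)(C)C)=[CH:3]/C`. The step drawn here, read from left to right, is a 1,3-shift of a silyl group from carbon to oxygen.

C1 has three neighbours: O7, C3 and the methylene carbon of the methoxymethyl group. C3 has four: C1, Si4, the methyl carbon and the hydrogen. It is a stereocentre, drawn with a defined configuration. Si4 bears three methyl groups, and C3 is its fourth substituent. O7 is bonded to C1 alone, through the double bond of the carbonyl group. The reacting atoms therefore form a chain in the reactant, O7 to C1 to C3 to Si4, whose two ends, O7 and Si4, are unbonded to each other. Neither species carries a formal charge.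

Four bonds change along that chain. Si4-C3 breaks and Si4-O7 forms, so the silicon passes from carbon to oxygen with its three methyl groups still attached. C1-O7 drops to a single bond, and C3-C1 rises to a double bond. The methoxymethyl group stays on C1, and its ether oxygen belongs to none of the changing bonds. The product `C/[CH:3]=[C:1](/COC)[O:7][Si:4](C)(C)C` is a silyl enol ether: O7 now links C1 to Si4, C3 is an alkene carbon bearing the methyl group and one hydrogen, and the new double bond is drawn with that methyl group on the same side as O7.

Geometries from B3LYP-D3(BJ)/def2-SVP; on them electronic energies in the gas phase, barriers from the reactant at its lowest located minimum. Between B3LYP-D3(BJ)/def2-SVP and ωB97M-V/def2-TZVP this step's barrier moves by -4.1 kcal/mol: from 38.4 kcal/mol to 34.3 kcal/mol. For that change the class's median is -3.5 kcal/mol over 118 steps computed alike; eight of ten lie between -4.1 kcal/mol and -2.7 kcal/mol; this step lies at the lower edge of that span. Add the class's median to a barrier at B3LYP-D3(BJ)/def2-SVP: in eight of ten or more of these steps the sum lay within 0.8 kcal/mol of the barrier at ωB97M-V/def2-TZVP; on a next step of the class allow for as much. On this step itself 38.4 kcal/mol with the median added gives 34.9 kcal/mol, 0.6 kcal/mol from the 34.3 kcal/mol at ωB97M-V/def2-TZVP: within that allowance; with nothing added the two barriers lie 4.1 kcal/mol apart; this step is itself among the 118 steps counted.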